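In `CC(=O)[C:5]#[N+:1][N-:6]C.Clc1cccc([C:7]#[N:3])c1>>CC(=O)[c:5]1[n:1][n:6](C)[c:7](-c2cccc(Cl)c2)[n:3]1` the bonds to be made are C5-N3 and N6-C7. As drawn, from left to right, this step is a 1,3-dipolar cycloaddition of a nitrile imine to a nitrile.

The drawing has no bond that breaks outright: each new bond joins an end atom of one molecule to an end atom of the other. On the left stands the nitrile imine `C[N-:6][N+:1]#[C:5]C(C)=O`, built on a chain of three atoms, C5, N1 and N6. C5 carries an acetyl group and is triply bonded to N1, which bears a formal positive charge. N6, singly bonded to N1, bears a formal negative charge and a methyl group. The second molecule is the nitrile `[N:3]#[C:7]c1cccc(Cl)c1`, a benzene ring with a chlorine meta to the cyano group. The carbon of that cyano group is C7, triply bonded to N3, and N3 is a terminal atom with no substituent.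

The product `CC(=O)[c:5]1[n:3][c:7](-c2cccc(Cl)c2)[n:6](C)[n:1]1` is a neutral triazole, a five-membered ring of three nitrogens and two carbons. The ring runs C5, N1, N6, C7, N3 and closes back on C5. In it N1 and N6 are neighbours, while N3 stands between the two ring carbons, and C5 and C7 are each bonded to two ring nitrogens. C5-N1 and N3-C7, triple bonds on the left, are ring bonds on the right. Of the three ring nitrogens, N6 alone carries a substituent, and the formal charges of the left side have no counterpart in the product.

The comparison is of electronic energies in the gas phase; both levels are run on one set of geometries, from B3LYP-D3(BJ)/def2-SVP; by reaction energy is meant the difference between the separate, relaxed molecules of the two sides. This step's reaction energy reads -75.1 kcal/mol at B3LYP/def2-SVP and -82.2 kcal/mol at B3LYP-D3(BJ)/def2-SVP: a shift of -7.1 kcal/mol. Within the class, over 63 counted steps, the shift has a median of -6.2 kcal/mol, eight of ten from -7.2 kcal/mol to -4.5 kcal/mol; among those counted, this step lies inside that span. On a further step of the class, the estimate of the reaction energy at B3LYP-D3(BJ)/def2-SVP is the value at B3LYP/def2-SVP less 6.2 kcal/mol; the margin is 1.7 kcal/mol, that span's farthest reach from its median; the margin tells how well the one level can stand in for the other in this class, not how accurate either is. On this step: -75.1 kcal/mol less 6.2 kcal/mol gives -81.3 kcal/mol, where B3LYP-D3(BJ)/def2-SVP gives -82.2 kcal/mol, a gap of 0.9 kcal/mol, inside the margin.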